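What could the forecaster see? The two structures, the bonds that change, the level and the medium; it could see no number of the calculation. The step in front of it is `N#CC[N:8]=[N+:9]=[N-:3].CCOC[C:4]#[CH:5]>>CCOC[c:4]1[n:8](CC#N)[n:9][n:3][cH:5]1`. The step drawn here, read from left to right, is a 1,3-dipolar cycloaddition of an azide to an alkyne. Partner A is `N#CC[N:8]=[N+:9]=[N-:3]`, which bears N3, N8 and N9, and partner B is `[CH:5]#[C:4]COCC`, which bears C4 and C5. Read off the drawing, N8 carries the cyanomethyl group and C4 the ethoxymethyl group, while N3 is the terminal nitrogen of the azide and C5 the terminal carbon of the alkyne. The new bonds are N8-C4 and N3-C5. The product holds a five-membered ring. Three questions open from there: how high the barrier is, how long the two forming bonds are at the transition state, and where that transition state sits on the path.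

The forecaster reasoned that the cyanomethyl group would withdraw electron density and lower the azide's empty orbital. The forecaster judged the ethoxymethyl group close to neutral and neither partner strongly polarized. The barrier should then come mainly from bending the linear azide and distorting the alkyne into the ring geometry. From that the forecaster inferred a figure for the barrier. For the forming bonds the forecaster mistook N3 for the more nucleophilic end, which in an azide is the substituted nitrogen, and reasoned that C5 would be the more accessible carbon. N3-C5 should therefore be the shorter forming bond, and the forecaster expected N8-C4 to be the longer one. Both forming bonds should still be some way from their final lengths, and the triple bond should be stretched only in part. The forecaster pictured a central transition state, neither early nor late.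

Any energy needs its terms stated: unless something else is named, barriers are counted from the separated molecules and given in electronic energy with zero-point energy, in the gas phase, at ωB97M-V/def2-TZVP//B3LYP-D3(BJ)/def2-SVP. How high, then, is the barrier? On the geometries optimised at B3LYP-D3(BJ)/def2-SVP, the saddle point's and those of the minima on both sides, the barrier in electronic energy with zero-point energy above the separated molecules in the gas phase comes to 10.2 kcal/mol at B3LYP-D3(BJ)/def2-SVP, 9.2 kcal/mol at B3LYP-D3(BJ)/6-31G(d), 16.6 kcal/mol at M06-2X/6-311+G(d,p), 19.7 kcal/mol at M06-2X/def2-TZVP and 17.4 kcal/mol at ωB97M-V/def2-TZVP. The blind forecast of 22.0 kcal/mol for the barrier in electronic energy with zero-point energy above the separated molecules at ωB97M-V/def2-TZVP//B3LYP-D3(BJ)/def2-SVP in the gas phase proved 4.6 kcal/mol too high. And the other end of the path? The calculation arrives at a reaction energy that comes to -72.8 kcal/mol in electronic energy with zero-point energy between the separate, relaxed molecules of the two sides at ωB97M-V/def2-TZVP//B3LYP-D3(BJ)/def2-SVP in the gas phase. Does anything stand between the separated molecules and the ring? The path has a single stage.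

What does each partner pay to reach the shape it has at the saddle point? Partner A needs 18.3 kcal/mol of electronic energy to distort partner A into its transition-state shape at B3LYP-D3(BJ)/def2-SVP in the gas phase. Partner B needs 8.2 kcal/mol of electronic energy to distort partner B into its transition-state shape at B3LYP-D3(BJ)/def2-SVP in the gas phase. And what holds between the two partners in those shapes? Set against these costs stands an electronic interaction energy of -17.2 kcal/mol between the two distorted partners at the transition state at B3LYP-D3(BJ)/def2-SVP in the gas phase.

Which pair of orbitals stands closer across the two partners? That takes four energies. Partner A has the HOMO of partner A at -7.9 eV at B3LYP-D3(BJ)/def2-SVP and the LUMO of partner A at -1.6 eV at B3LYP-D3(BJ)/def2-SVP. Partner B has the HOMO of partner B at -7.3 eV at B3LYP-D3(BJ)/def2-SVP and the LUMO of partner B at 0.6 eV at B3LYP-D3(BJ)/def2-SVP. The gap from the HOMO of partner A to the LUMO of partner B at B3LYP-D3(BJ)/def2-SVP, 8.5 eV, is larger than the gap from the HOMO of partner B to the LUMO of partner A at B3LYP-D3(BJ)/def2-SVP, 5.7 eV.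

Now the geometry. How long is each forming bond at the saddle point? The optimised structure has N8-C4 measuring 2.20 Å at the transition state. The forecast of 2.32 Å for N8-C4 proved 0.12 Å too long, which counts as a hit. The second new bond comes out as N3-C5 measuring 2.19 Å. The forecast of 2.15 Å for N3-C5 proved 0.04 Å too short, which counts as a hit. A length needs a yardstick. What do the same two bonds measure once the ring has closed? Next comes N8-C4 measuring 1.36 Å at the product end of the path and N3-C5 measuring 1.36 Å.

Lengths leave one question open: how much of each bond exists at the saddle point? Two definitions are needed for that: charges are IAO charges and bond orders are Wiberg bond orders in the IAO basis, at B3LYP-D3(BJ)/def2-SVP. Has charge moved between the partners by then? Partner A has taken up 0.03 e of charge at the transition state, and partner B has given up 0.03 e of charge at the transition state. What do the forming bonds show? The saddle point has N8-C4 with a bond order of 0.25 at the transition state and N3-C5 with a bond order of 0.30. Inside the partners stand N9-N3 with a bond order of 2.14 and C4-C5 with a bond order of 2.55. How far along is all this, as a share of the whole change? N8-C4 stands at 21% of its change in bond order, and N3-C5 stands at 22% of its change in bond order. At the transition state, N3-C5 and N8-C4 are about equally far along. The two forming bonds have made 21% of their change in bond order on average at the transition state. Concerning the place of the saddle point on the path, the blind forecast that the transition state would be central does not hold: the saddle point is early.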